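`COC/[CH:1]=[CH:9]\[CH2:2][O:4][CH:6]=[CH2:8]`

Let us start with the bonds. C8-C1 forms and O4-C2 breaks, both in the same step. Around them, C6-O4 rises to a double bond, C2-C9 rises to a double bond, C8-C6 drops to a single bond and C9-C1 drops to a single bond. You can read all of this off the labelled reaction `COC/[CH:1]=[CH:9]\[CH2:2][O:4][CH:6]=[CH2:8]>>COC[C@H:1]([CH2:8][CH:6]=[O:4])[CH:9]=[CH2:2]`.

Look at the reactant `[CH2:8]=[CH:6][O:4][CH2:2]/[CH:9]=[CH:1]\COC`. What links the two ends that have to meet? C8 is joined to C6, C6 to O4, O4 to C2, C2 to C9 and C9 to C1, so the chain carries both partners of the new bond. At the saddle point the reacting atoms form a ring of six, and the calculation finds it in a boat shape. The product `[CH2:2]=[CH:9][C@@H:1]([CH2:8][CH:6]=[O:4])COC` carries an aldehyde group at C6 and a vinyl group made of C9 and C2, and C1 has become a stereocentre that still bears the methoxymethyl group.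

Now you need a height for this saddle point, and a height always belongs to a level. Here is the convention: unless something else is named, an energy here is an electronic energy at B3LYP-D3(BJ)/def2-SVP in the gas phase, and a barrier is counted from the reactant at its lowest located minimum. The geometries of the saddle point and of the minima on both sides come from that level, and every other level is a single point on them. How high is the barrier at the geometry's own level? The optimised structures yield a barrier in electronic energy above the reactant at its lowest located minimum at B3LYP-D3(BJ)/def2-SVP in the gas phase that comes to 33.0 kcal/mol. And where does the product lie? The same structures lead to a reaction energy in electronic energy between the separate, relaxed molecules of the two sides at B3LYP-D3(BJ)/def2-SVP in the gas phase that comes to -17.7 kcal/mol.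

What do the other levels say of the same saddle point? Take the first of the two that share a functional, and you get a barrier in electronic energy above the reactant at its lowest located minimum at ωB97X-D/6-311+G(d,p)//B3LYP-D3(BJ)/def2-SVP in the gas phase that comes to 37.4 kcal/mol. Set against the geometry's own level, in electronic energy in the gas phase, the change from B3LYP-D3(BJ)/def2-SVP to ωB97X-D/6-311+G(d,p)//B3LYP-D3(BJ)/def2-SVP raises the barrier, counted from the reactant at its lowest located minimum, by 4.4 kcal/mol. For the product side this level has a reaction energy in electronic energy between the separate, relaxed molecules of the two sides at ωB97X-D/6-311+G(d,p)//B3LYP-D3(BJ)/def2-SVP in the gas phase that comes to -20.2 kcal/mol.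

Next, its partner with the other basis set, where you find a barrier in electronic energy above the reactant at its lowest located minimum at ωB97X-D/def2-TZVP//B3LYP-D3(BJ)/def2-SVP in the gas phase that comes to 38.4 kcal/mol. Here in electronic energy in the gas phase, the change from B3LYP-D3(BJ)/def2-SVP to ωB97X-D/def2-TZVP//B3LYP-D3(BJ)/def2-SVP raises the barrier, counted from the reactant at its lowest located minimum, by 5.4 kcal/mol. The product side comes out as a reaction energy in electronic energy between the separate, relaxed molecules of the two sides at ωB97X-D/def2-TZVP//B3LYP-D3(BJ)/def2-SVP in the gas phase that comes to -18.8 kcal/mol.

One level remains, and for it the single points deliver a barrier in electronic energy above the reactant at its lowest located minimum at ωB97M-V/def2-TZVP//B3LYP-D3(BJ)/def2-SVP in the gas phase that comes to 38.6 kcal/mol. Its product side stands at a reaction energy in electronic energy between the separate, relaxed molecules of the two sides at ωB97M-V/def2-TZVP//B3LYP-D3(BJ)/def2-SVP in the gas phase that comes to -18.6 kcal/mol. How does its barrier stand against the starting level? In electronic energy in the gas phase, the change from B3LYP-D3(BJ)/def2-SVP to ωB97M-V/def2-TZVP//B3LYP-D3(BJ)/def2-SVP raises the barrier, counted from the reactant at its lowest located minimum, by 5.7 kcal/mol.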